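Look at what sits on the reacting atoms. Take `C[C:8](=[O:9])[C:1](N)=[O:7]`: C8 carries a methyl group and a double bond to O9, and it is joined directly to C1, which carries an amino group and a double bond to O7. Now take `C=[CH:6][NH:2]C`: N2 carries a methyl group and is joined to C6, the inner carbon of a vinyl group. Written with its labels, the whole step is `C[C:8](=[O:9])[C:1](N)=[O:7].C=[CH:6][NH:2]C>>C=[CH:6][O:9][C:8]1(C)[O:7][C:1]1(N)[NH:2]C`.

What has to change? Three bonds form: N2-C1, C8-O7 and C6-O9. One bond, N2-C6, breaks. C1-O7 and C8-O9 each drop to a single bond. In the drawn product C1, C8 and O7 make up a three-membered ring, the vinyl group stands on O9, and N2 stands on C1. C1 still carries its amino group, and C8 still carries its methyl group.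

What would you expect from the structures alone? The forecaster reasoned that N2 would add through its lone pair to C1, with the neighbouring ketone making that carbon electrophilic. It reasoned that the vinyl group could leave only once nitrogen had gained positive character, so the loss of N2-C6 should trail the gain of N2-C1. The forecaster expected the closure of O7 onto C8 and the transfer of the vinyl group to O9 to cluster at the end. That sequence should make a path in two recognisable stages. The forecaster reasoned that the transition state should be late, because the product would carry the new ring through C1 and C8 and would have given up two carbon-oxygen double bonds. It expected a very high barrier, since so much bonding would be destroyed and no polar medium would be there to help.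

Now walk along the path with the calculation in hand. Energies are given in electronic energy at B3LYP-D3(BJ)/def2-SVP in the gas phase, unless something else is named, and a barrier is counted from the complex of the two partners. For the bonds, bond orders are Wiberg bond orders in the IAO basis and charges are IAO charges. Which atoms do you watch on the way up? Watch the three new contacts, N2 to C1, O7 to C8 and O9 to C6, and the old link from N2 to C6. Stop on the climb and compare those four distances with their bond orders: at 50% of the stretch of the path in which the bonds change the electronic energy at B3LYP-D3(BJ)/def2-SVP in the gas phase is 62.9 kcal/mol above the complex of the two partners, with N2-C1 at 1.62 Å (bond order 0.72), C8-O7 at 1.79 Å (0.40), C6-O9 at 2.12 Å (0.14), N2-C6 at 1.49 Å (0.94).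

Next, look for the top of the climb. Where does the transition state lie? The transition state lies at 71% of the stretch of the path in which the bonds change. At the transition state the reacting atoms form a ring of six atoms, running through N2, C1, O7, C8, O9 and C6. How do the bonds stand against one another there? At the transition state, N2-C1 is further along than N2-C6, and C8-O7 is further along than C6-O9 at the transition state. As for position, the blind forecast that the transition state would be late holds: judged by how far the bond changes have come, the transition state is late.

How high is that top? The climb comes out as a 77.3 kcal/mol barrier in electronic energy above the complex of the two partners at B3LYP-D3(BJ)/def2-SVP in the gas phase. Beside it stands a 71.4 kcal/mol barrier in electronic energy above the complex of the two partners at ωB97M-V/def2-TZVP//B3LYP-D3(BJ)/def2-SVP in the gas phase. The blind forecast of 58.0 kcal/mol for the barrier in electronic energy above the complex of the two partners at B3LYP-D3(BJ)/def2-SVP in the gas phase was 19.3 kcal/mol too low.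

Now go on over the top. What is there to look at? Look at the two contacts on the vinyl carbon, from N2 and from O9, and read them with the other two: at 75% of the stretch of the path in which the bonds change the electronic energy at B3LYP-D3(BJ)/def2-SVP in the gas phase is 76.5 kcal/mol above the complex of the two partners, with N2-C1 at 1.47 Å (bond order 0.92), C8-O7 at 1.52 Å (0.76), C6-O9 at 1.65 Å (0.65), N2-C6 at 1.74 Å (0.58). The point at 75% of that stretch is not the path's end: its energy stands 45.0 kcal/mol above the minimum at the product end of the path. The calculation gives a 31.5 kcal/mol reaction energy in electronic energy between the minima at the two ends of the path at B3LYP-D3(BJ)/def2-SVP in the gas phase.

Do the bonds change together or one after the other? For the two bonds at nitrogen, N2-C1 is half changed at 36% of the stretch of the path in which the bonds change, and N2-C6 is half changed at 75% of that stretch. For the two remaining new bonds, C8-O7 is half changed at 55% of that stretch, and C6-O9 is half changed at 70% of that stretch. Along the path C6-O9 lags behind N2-C1, and along the path N2-C6 lags behind C8-O7. The sequence at nitrogen: the blind forecast that N2-C1 would change before N2-C6 along the path holds: along the path N2-C6 lags behind N2-C1. The forecast that the path would run in two stages does not hold: the path has a single stage.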